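`CC[C@@H:9]1[C:7](=O)[C:4](OC)=[C:8]1OC`

Which bonds have to be made and broken at C7, C9, C4 and C8 can be read from `CC[C@@H:9]1[C:7](=O)[C:4](OC)=[C:8]1OC>>CC/[CH:9]=[C:8](\OC)[C:4](OC)=[C:7]=O`. The step drawn here, read from left to right, is an electrocyclic ring opening of a cyclobutenone to a vinylketene. C7-C9 breaks, and it is the one bond drawn as lost. No pair of atoms that stands apart on the left is joined on the right. C4-C8 drops to a single bond. C8-C9 rises to a double bond. C7-C4 rises to a double bond. The molecule on the left is a four-membered carbon ring, made up of C9, C7, C4 and C8. C7 is the ketone carbon of that ring, doubly bonded to its oxygen. C4 and C8 each carry a methoxy group. C9 carries an ethyl group and one hydrogen, and it is drawn as a stereocentre. The molecule on the right has no ring. It is an open chain that runs from C9, now an alkene carbon, through C8 and C4 to C7. C7 is the ketene carbon at the end of that chain, with two double bonds, one to C4 and one to oxygen.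

By reaction energy is meant the difference between the minima at the two ends of the path; electronic energies in the gas phase are used throughout; both levels are run on one set of geometries, from B3LYP-D3(BJ)/def2-SVP. For this step the calculation gives a reaction energy of 18.3 kcal/mol at B3LYP-D3(BJ)/def2-SVP and of 15.8 kcal/mol at B3LYP-D3(BJ)/def2-TZVP; the shift is -2.5 kcal/mol. Within the class, over 127 counted steps, the same change of level shifts the reaction energy by -1.7 kcal/mol in the median, by -2.2 kcal/mol to -1.0 kcal/mol in eight of ten; among those counted, this step lies under that span. As to a further step of the class, take 1.7 kcal/mol off the value at B3LYP-D3(BJ)/def2-SVP, and the result estimates its reaction energy at B3LYP-D3(BJ)/def2-TZVP; the margin is 0.7 kcal/mol, as far as that span reaches from the median; that margin is on the change of level alone. On this step: 18.3 kcal/mol less 1.7 kcal/mol gives 16.6 kcal/mol; at B3LYP-D3(BJ)/def2-TZVP the calculation gives 15.8 kcal/mol, 0.8 kcal/mol away, outside the margin.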